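Notes to self, starting from the drawing: `C[N+:4](=[CH2:6])[N-:9]C(=O)C(F)(F)F.FC(F)(F)C[C:1]#[CH:5]>>C[N:4]1[CH2:6][CH:5]=[C:1](CC(F)(F)F)[N:9]1C(=O)C(F)(F)F`. In the left partner, N4 carries a methyl group, the formal positive charge and a double bond to C6, a methylene end. Its neighbour N9 carries the formal negative charge and a trifluoroacetyl group. In the alkyne, C5 is the terminal carbon with its hydrogen, and C1 carries a trifluoroethyl group. The two ends of the triple bond therefore differ, and the drawing pairs them in one particular way: C6 goes to C5, and N9 goes to C1.

Two bonds form, C6-C5 and N9-C1, and a five-membered ring closes through N4, C6, C5, C1 and N9. C6-N4 drops to a single bond. C5-C1 is triple on the left and double on the right. The step drawn here, read from left to right, is a 1,3-dipolar cycloaddition of an azomethine imine to an alkyne.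

The saddle point and the minima on both sides were optimised at B3LYP-D3(BJ)/def2-SVP in the gas phase, and every other level here is a single point on those geometries. What I want to keep from this step: how high is the barrier at each level? How far apart do the levels put it? And what does the reaction energy look like across the same levels?

For these notes, unless something else is named, an energy here is an electronic energy at B3LYP-D3(BJ)/def2-SVP in the gas phase and a barrier is counted from the separated molecules. The geometry's own level has a barrier that comes to 7.8 kcal/mol in electronic energy above the separated molecules at B3LYP-D3(BJ)/def2-SVP in the gas phase. The first single point gives a barrier that comes to 12.0 kcal/mol in electronic energy above the separated molecules at PBE0-D3(BJ)/def2-TZVP//B3LYP-D3(BJ)/def2-SVP in the gas phase. The second single point, on the same structures, gives a barrier that comes to 14.1 kcal/mol in electronic energy above the separated molecules at ωB97X-D/6-311+G(d,p)//B3LYP-D3(BJ)/def2-SVP in the gas phase.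

Now the two ends of the path, taken in the same sequence of levels. The geometry's own level gives a reaction energy that comes to -63.6 kcal/mol in electronic energy between the separate, relaxed molecules of the two sides at B3LYP-D3(BJ)/def2-SVP in the gas phase. The first single point gives a reaction energy that comes to -63.5 kcal/mol in electronic energy between the separate, relaxed molecules of the two sides at PBE0-D3(BJ)/def2-TZVP//B3LYP-D3(BJ)/def2-SVP in the gas phase. The second gives a reaction energy that comes to -61.7 kcal/mol in electronic energy between the separate, relaxed molecules of the two sides at ωB97X-D/6-311+G(d,p)//B3LYP-D3(BJ)/def2-SVP in the gas phase.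

Back to the barrier, this time as the distance from the geometry's own level, with the single points in the same sequence. From B3LYP-D3(BJ)/def2-SVP to PBE0-D3(BJ)/def2-TZVP//B3LYP-D3(BJ)/def2-SVP the barrier, counted from the separated molecules, rises by 4.2 kcal/mol; both barriers are in electronic energy in the gas phase. For the other single point, from B3LYP-D3(BJ)/def2-SVP to ωB97X-D/6-311+G(d,p)//B3LYP-D3(BJ)/def2-SVP the barrier, counted from the separated molecules, rises by 6.3 kcal/mol; both barriers are in electronic energy in the gas phase.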